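Look at what sits on the reacting atoms in this step, `C[C@H:1]1[C:9](=[O:8])[CH2:2][CH:3]=[C:5]1c1cccc(C#N)c1>>C/[CH:1]=[C:5](/c1cccc(C#N)c1)[CH:3]=[CH2:2].[C-:9]#[O+:8]`: C1 carries a methyl group and one hydrogen, C5 carries an aryl ring with a cyano group in the meta position, C2 is a methylene, C3 bears one hydrogen, and C9 is a ketone carbon with O8 on it. As drawn, from left to right, this step is a cheletropic loss of carbon monoxide from a cyclic ketone to a diene. What does the reactant look like as a whole? You have a ring of five carbons, running C1, C9, C2, C3, C5 and back to C1, with a double bond between C3 and C5. C9 has C1 on one side and C2 on the other. C1 is a stereocentre, and it stands next to both the ketone carbon and the aryl-bearing carbon C5. Which bonds have to change? Both ring bonds at C9 go: C1-C9 breaks and C2-C9 breaks. C9 leaves with O8 attached, as carbon monoxide. What was a double bond in the ketone, C9-O8, is drawn as a triple bond in that small molecule, with a formal minus charge on C9 and a formal plus charge on O8. And the four carbons left behind? They open into a chain with a new diene: C1-C5 rises to a double bond, C3-C2 rises to a double bond, and C5-C3 drops to a single bond. C1 now bears the methyl group and one hydrogen on a double bond, and it is a stereocentre no longer, while C2 is a terminal methylene. No hydrogen changes its carbon, and the aryl ring stays on C5. The geometries come from B3LYP-D3(BJ)/def2-SVP; the barriers, electronic energies in the gas phase, count from the reactant at its lowest located minimum. This step's barrier is 58.2 kcal/mol at B3LYP/def2-SVP and 57.4 kcal/mol at B3LYP-D3(BJ)/def2-SVP: it moves by -0.8 kcal/mol. That move has a median of -1.1 kcal/mol in its class (378 steps computed alike) and runs from -1.8 kcal/mol to -0.6 kcal/mol in eight of ten: this step lies inside that span. In eight of ten or more of these steps the class's median, added to the barrier at B3LYP/def2-SVP, gave the barrier at B3LYP-D3(BJ)/def2-SVP to within 0.7 kcal/mol: on a next step of the class computed alike allow for that much. Tried on this step: 57.1 kcal/mol expected, 57.4 kcal/mol found at B3LYP-D3(BJ)/def2-SVP: off by 0.3 kcal/mol, inside the allowance.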